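`O=[c:3]1[o:8][n:4][c:7](-[c:9]2ccc(-c3ccccc3)nc2)[o:5]1>>O=[C:3]=[O:8].c1ccc(-c2cc[c:9]([N:4]=[C:7]=[O:5])cn2)cc1`

`CCOC(=O)c1cc[c:9](-[c:7]2[n:4][o:8][c:3](=O)[o:5]2)cn1>>CCOC(=O)c1cc[c:9]([N:4]=[C:7]=[O:5])cn1.O=[C:3]=[O:8]`

Taken from left to right as drawn, the one reaction is a loss of carbon dioxide from a dioxazolone to an isocyanate (the Lossen type) and so is the other.

Same in both the phenyl member and the ethoxycarbonyl member: the reacting core and the numbering of its atoms. The left-hand side is one molecule, a five-membered dioxazolone ring attached to a six-membered pyridine ring. Going round the dioxazolone: C3 carries the carbonyl oxygen and is bonded to O8 and O5, O8 is bonded to N4, N4 is double-bonded to C7, and C7 closes the ring through O5. C7 is also the ring's point of attachment, bonded to the pyridine carbon C9.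

The right-hand side has two molecules. One is carbon dioxide, built from C3, O8 and the old carbonyl oxygen. The other is the pyridine, now carrying the chain N4, C7, O5 on C9.

Bond changes, told once for both: C9-N4 forms. C9-C7, N4-O8 and C3-O5 break, so the five-membered ring is gone and C9 has swapped its partner from C7 to N4. C7-O5 rises to a double bond, and so does O8-C3.

The one changed group stands on the pyridine ring: a phenyl ring in the phenyl member, an ethyl ester bound through its carbonyl carbon in the ethoxycarbonyl member. On both sides of each reaction it sits on the ring carbon opposite C9, next to the ring nitrogen. It stands on none of the atoms whose bonds change and next to none of them; the width of the pyridine ring lies between it and C9.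

Structures are not part of the comparison: reactants and products are those of B3LYP-D3(BJ)/def2-SVP, and so are the harmonic frequencies; a reaction energy is, for both members, the difference between the separate, relaxed molecules of the two sides, left-hand side subtracted from right-hand side; reaction energies are ranked with their signs, the more negative being the lower, and not ranked at 1.0 kcal/mol or less apart; the level B3LYP-D3(BJ)/def2-SVP and the gas phase are common to the four reaction energies; free energy is meant at 298.15 K, with each molecule as an ideal gas at 1 atm; both reactions split one molecule into two; the entropy gained with the new free motion enters only the free energy, with a minus sign.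

The phenyl member's reaction energy in electronic energy amounts to -41.3 kcal/mol, the ethoxycarbonyl member's to -43.0 kcal/mol: a difference of 1.7 kcal/mol, and the ethoxycarbonyl member lies lower.

In free energy, -55.9 kcal/mol is computed as the reaction energy of the phenyl member, -57.0 kcal/mol as that of the ethoxycarbonyl member; the difference comes to 1.1 kcal/mol, and the lower value belongs to the ethoxycarbonyl member.

The ethoxycarbonyl member's reaction energy less the phenyl member's equals the energy of an exchange on paper, in which the ethoxycarbonyl member's reaction runs forwards and the phenyl member's backwards.

On going from electronic energy to free energy the reaction energy of the phenyl member shifts by -14.6 kcal/mol, the one of the ethoxycarbonyl member by -14.0 kcal/mol; the difference reads -1.7 kcal/mol in electronic energy and -1.1 kcal/mol in free energy and so changes by 0.6 kcal/mol.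

In this class, where 269 pairs of 190 reactions are counted, by size, reaction energies shift by 14.1 kcal/mol in the median and differences change by 0.3 kcal/mol; eight in ten differences change by no more than 0.6 kcal/mol; 104 pairs can be ranked in electronic energy, and in free energy the ranking is unchanged in 93, reversed in none and lost, as too close, in 11; this pair is part of that count.

If a further pair from the class is to be judged, the difference in free energy can be put equal to the one in electronic energy, a rule that is off by 0.6 kcal/mol or less eight times out of ten; the ranking is kept in 93 of 104 ranked pairs; the 0.3 kcal/mol of a difference compares with 14.1 kcal/mol for a reaction energy on its own: at least double; the 0.6 kcal/mol reflects how the differences scatter, not how accurate the harmonic treatment is.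

Carried over unchanged, this pair's difference would be off by 0.6 kcal/mol, within the 0.6 kcal/mol allowed; and the ethoxycarbonyl member keeps the lower reaction energy from electronic energy to free energy.

How often such an estimate holds was counted on some computed cases of the class; for further cases it may hold less often.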